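Let us start at the reactant end, where the two molecules still have every bond as drawn. The first is `Clc1ccc([CH:5]=[N+:1]=[N-:6])cc1`. Look at its chain of three atoms: C5, which carries one hydrogen and the chlorophenyl ring, then N1 with a formal positive charge, then the terminal N6 with a formal negative charge. The second molecule is `CC(=O)[C:7]#[CH:3]`. Its triple bond runs from C7, which carries the acetyl group, to C3, which carries only a hydrogen.

Now look at the product, `CC(=O)[C:7]1=[CH:3][N:6]=[N:1][C@@H:5]1c1ccc(Cl)cc1`. What has to happen? C5-C7 forms and N6-C3 forms. That closes a ring of five atoms as drawn: C5, N1, N6, C3 and C7. Inside it, C7-C3 drops to a double bond, and C5-N1 drops to a single bond. The formal charges on the two nitrogen atoms are gone. C5 now has four different neighbours, so it is a stereocentre in the product.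

The drawings leave several things open, and you can put them as questions. Do the two new bonds change together or one after the other? Where on the path does the transition state lie? How high is the barrier?

We need two conventions for the walk. For everything about bonding, bond orders are Wiberg bond orders in the IAO basis and charges are IAO charges. For the heights along the way, energies are given in electronic energy at B3LYP-D3(BJ)/def2-SVP in the gas phase, unless something else is named, and a barrier is counted from the complex of the two partners.

Now step onto the path and keep your eyes on the two gaps, the one from C5 to C7 and the one from N6 to C3. How wide is each, and how much bonding does each already carry? In the calculation, 26% into the stretch of the path in which the bonds change, the electronic energy at B3LYP-D3(BJ)/def2-SVP in the gas phase stands at 14.1 kcal/mol above the complex of the two partners; C5-C7 is 2.37 Å long (bond order 0.17), N6-C3 is 2.28 Å long (0.22).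

Where is the top? According to the computed path, the transition state lies at 35% of the stretch of the path in which the bonds change. There the reacting atoms form a ring of five atoms. What does the top cost? The path's own saddle point stands for a 15.1 kcal/mol barrier in electronic energy above the complex of the two partners at B3LYP-D3(BJ)/def2-SVP in the gas phase. On the same geometries, a second energy evaluation yields a 17.2 kcal/mol barrier in electronic energy above the complex of the two partners at ωB97M-V/def2-TZVP//B3LYP-D3(BJ)/def2-SVP in the gas phase.

Next go to the product end and look at the same two contacts again, asking yourself whether the lengths and bond orders there are those of ordinary single bonds, and where the energy now stands. At that end, 97% into the stretch of the path in which the bonds change, the electronic energy at B3LYP-D3(BJ)/def2-SVP in the gas phase stands at 32.8 kcal/mol below the complex of the two partners; C5-C7 is 1.57 Å long (bond order 0.93), N6-C3 is 1.53 Å long (1.02).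

That leaves the question of sequence, which you can settle only by following both bonds over the whole stretch. Followed in this way, along the path C5-C7 and N6-C3 change together.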